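The bonds to settle in `CCOC(=O)[C:1](=[CH2:5])[CH2:8][O:2][C:9]#[N:4]>>CCOC(=O)[C:1]([CH2:5][N:4]=[C:9]=[O:2])=[CH2:8]`: N4-C5 has to form and O2-C8 has to break. Note to self, read the two sides slowly. In the reactant C8 carries O2, O2 sits on C9, and C9 is triply bonded to N4, which makes up the cyano group. C1 holds the ester group and a double bond to C5. In the product N4 is bonded to C5, C9 stands between N4 and O2 with a double bond to each, and C1 has its double bond to C8. So C1-C5 drops to a single bond, C8-C1 rises to a double bond, C9-O2 rises to a double bond, and N4-C9 drops to a double bond.

The step drawn here, read from left to right, is a [3,3]-sigmatropic rearrangement of an allylic cyanate or thiocyanate to an isocyanate or isothiocyanate.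

At the saddle point the reacting atoms N4, C9, O2, C8, C1 and C5 form a ring of six atoms. The saddle point and the minima on both sides were optimised at B3LYP-D3(BJ)/def2-SVP, and every other level here is a single point on those geometries. How high is the barrier at that level? What does B3LYP-D3(BJ)/def2-TZVP give for it? And M06-2X/def2-TZVP? How far does each single point lie from the geometry's own level?

Unless something else is named, an energy here is an electronic energy at B3LYP-D3(BJ)/def2-SVP in the gas phase and a barrier is counted from the reactant at its lowest located minimum.

The geometry's own level gives a barrier of 16.1 kcal/mol above the reactant at its lowest located minimum, in electronic energy at B3LYP-D3(BJ)/def2-SVP in the gas phase. The first single point comes out with a barrier of 13.0 kcal/mol above the reactant at its lowest located minimum, in electronic energy at B3LYP-D3(BJ)/def2-TZVP//B3LYP-D3(BJ)/def2-SVP in the gas phase. The second single point yields a barrier of 20.9 kcal/mol above the reactant at its lowest located minimum, in electronic energy at M06-2X/def2-TZVP//B3LYP-D3(BJ)/def2-SVP in the gas phase.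

Now the two ends of the step, reactant and product. The geometry's own level gives a -32.1 kcal/mol reaction energy between the reactant and the product, each at its lowest located minimum, in electronic energy at B3LYP-D3(BJ)/def2-SVP in the gas phase. The first single point comes out with a -30.1 kcal/mol reaction energy between the reactant and the product, each at its lowest located minimum, in electronic energy at B3LYP-D3(BJ)/def2-TZVP//B3LYP-D3(BJ)/def2-SVP in the gas phase. The second single point yields a -26.9 kcal/mol reaction energy between the reactant and the product, each at its lowest located minimum, in electronic energy at M06-2X/def2-TZVP//B3LYP-D3(BJ)/def2-SVP in the gas phase.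

That leaves the distance of each single point from the geometry's own level, taken in the same sequence. For the first single point, from B3LYP-D3(BJ)/def2-SVP to B3LYP-D3(BJ)/def2-TZVP//B3LYP-D3(BJ)/def2-SVP the barrier, counted from the reactant at its lowest located minimum, falls by 3.1 kcal/mol; both barriers are in electronic energy in the gas phase. And for the second single point, from B3LYP-D3(BJ)/def2-SVP to M06-2X/def2-TZVP//B3LYP-D3(BJ)/def2-SVP the barrier, counted from the reactant at its lowest located minimum, rises by 4.8 kcal/mol; both barriers are in electronic energy in the gas phase.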